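Let us put the step on the board: `OC(C1N2[C@H]([C@H](C=1S[C@H]1C[C@H](OC1)C[NH2+:3][C@:4]([O-:8])(Oc1ccccc1)OC(C)(C)C)C)[C@H](C2=O)[C@H](O)C)=O.[c:2]1(cccc[nH:6]1)=[O:5]>>N12C(=C([C@@H]([C@@H]1[C@H](C2=O)[C@H](O)C)C)S[C@@H]1CO[C@@H](C1)C[NH:3][C@@:4]([OH:8])(OC(C)(C)C)Oc1ccccc1)C(=O)O.c1cc[c:2]([OH:5])[n:6]c1`

Reading the labels, two bonds have to form, O8-H6 and H3-O5, and two have to break, N3-H3 and N6-H6. In the reactants H3 is bonded to N3 of the substrate and H6 is bonded to N6 of the pyridone; in the products the former H3 is bonded to O5 and the former H6 is bonded to O8.

What happens here is a proton relay through 2-pyridone that turns a zwitterionic tetrahedral adduct into the neutral one.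

Now we look at what stands around the reacting atoms. C4 carries four substituents: N3, O8, a phenoxy group and a tert-butoxy group. As drawn, N3 bears a formal positive charge and O8 a formal negative charge, and both are bonded to the one carbon C4. In the pyridone, N6 and O5 are both bonded to C2. Each molecule thus offers two reacting atoms on a shared carbon.

For the two bonds that have to break, the optimised structures show N3-H3 of length 1.05 Å in the path's first minimum and an N6-H6 distance of 1.05 Å at the reactant end of the path. How do the four bonds compare at the saddle point? N3-H3 at the saddle point, 1.12 Å, is shorter than N6-H6, 1.36 Å. Among the forming pair, O8-H6 in the transition state, 1.15 Å, is shorter than H3-O5, 1.43 Å.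

We want the bonding as well as the distances, and here GFN2-xTB yielded the bond orders, of Wiberg's kind. How far has each breaking bond changed? The saddle point has N3-H3 with a bond order of 0.65 at the transition state and N6-H6 with a bond order of 0.35. And the forming pair? Here we read O8-H6 with a bond order of 0.51 and H3-O5 with a bond order of 0.23. What about the bonds that carry the two receiving oxygens? The same structure has C4-O8 with a bond order of 1.12 and O5-C2 with a bond order of 1.36.

That leaves the energy. OrbMol v2 (a neural network potential) provided the coordinates and energies. For what comes next, the zero is the minimum at the start of the path, in gas-phase electronic energy, except where stated; at the reactant end the molecules form a single complex.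

How high does the barrier lie? The computation gives a barrier that comes to 5.3 kcal/mol. And where does the step come out? On the other side of the saddle point we have a -2.3 kcal/mol reaction energy between the minima at either end, the products staying together as one complex. The path started from one starting conformer. The potential mimics ωB97M-V in def2-TZVPD. The energy of the saddle point was lowered by three tenths of a kcal/mol, a shift fitted to DFT on similar steps.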